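`CCC[C:7](/[CH:3]=[CH:5]\[CH:2]=[CH:8]\C)=[C:1]=O`

A propyl group sits on C7 and a methyl group on C8 in the step `CCC[C:7](/[CH:3]=[CH:5]\[CH:2]=[CH:8]\C)=[C:1]=O>>CCC[C:7]1=[CH:3][CH:5]=[CH:2][C@@H:8](C)[C:1]1=O`. As drawn, from left to right, this step is a six-electron ring closure of a dienylketene to a cyclohexa-2,4-dienone. The reactant `C/[CH:8]=[CH:2]/[CH:5]=[CH:3]\[C:7](=[C:1]=O)CCC` is one open-chain molecule: a ketene with C1 as its carbonyl carbon and C7 as its substituted end, joined through C3 to a conjugated chain of four carbons that ends at C8. In that chain C3-C5 and C2-C8 are the double bonds, and the single bond C5-C2 lies between them. The product `CCC[C:7]1=[CH:3][CH:5]=[CH:2][C@@H:8](C)[C:1]1=O` is again one molecule, a six-membered cyclic ketone. The one new bond is C1-C8, which closes the ring, and no bond is lost outright. On the reactant side C1 is the middle carbon of the ketene, doubly bonded to C7 and to the oxygen; on the product side it is the carbonyl carbon of the ring, with single bonds to C7 and C8. C1-C7 drops to a single bond, as do C3-C5 and C2-C8. C7-C3 and C5-C2 each rise to a double bond, and in the product these two double bonds stand in conjugation with the carbonyl group. C8, which bears the methyl group and one hydrogen, starts as a doubly bonded chain end and becomes a saturated stereocentre, drawn as a single configuration. A reaction energy here is the product side's energy less the reactant side's, taken between the reactant and the product, each at its lowest located minimum; the geometries, the harmonic frequencies and the energies all come from one level, B3LYP-D3(BJ)/def2-SVP in the gas phase; throughout this class one molecule becomes another. In electronic energy the reaction energy is -27.4 kcal/mol, with zero-point energy -25.2 kcal/mol: this step's correction comes to +2.2 kcal/mol. The correction is a change in zero-point energy, the energy that every vibration keeps even at absolute zero: as many molecules leave as entered, and what changes is how stiff the vibrations are. Across all classes, over 14,077 computed steps in which one molecule becomes another (none larger than 26 non-hydrogen atoms), around a median of 0.0 kcal/mol, four in five of the corrections lie from -0.9 kcal/mol to +1.8 kcal/mol; without a class to go by, the estimate is the electronic reaction energy itself, give or take 1.8 kcal/mol. Narrowed to this class (127 counted steps) the median correction is +1.8 kcal/mol and four in five fall between +1.6 kcal/mol and +2.3 kcal/mol; this step's own correction lies inside that range. The class's rule gives a further step's reaction energy with zero-point energy as its electronic reaction energy plus 1.8 kcal/mol, give or take 0.5 kcal/mol, that range's farthest reach from its median; it is the correction's spread that the margin measures: how accurate the reaction energy is at this level is another matter. On this step the coarser rule adds nothing: -27.4 kcal/mol against -25.2 kcal/mol computed, 2.2 kcal/mol apart, outside the coarser rule's margin of 1.8 kcal/mol. The class's rule yields -27.4 kcal/mol plus 1.8 kcal/mol, that is -25.6 kcal/mol, and leaves 0.4 kcal/mol to the computed -25.2 kcal/mol: inside the class's margin of 0.5 kcal/mol; of the two the class's rule lands nearer.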